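Student: What does "the barrier" of this step mean, when one saddle point can be quoted as several different numbers?

Tutor: Let us begin with the drawing, `C=C[N:2]=[N+:1]=[N-:7].CC(C)(C)O[C:9](C)=[CH2:6]>>C=C[N:2]1[N:1]=[N:7][C@:9](C)(OC(C)(C)C)[CH2:6]1`. The azide carries a vinyl group on N2, which stands next to the central nitrogen N1, and N7 is its terminal nitrogen. In the other molecule, C9 carries a methyl group and a tert-butoxy group, while C6 is a methylene end joined to C9 by the double bond. N2-C6 forms and N7-C9 forms, and these new bonds close a ring of five atoms in the product.

The step drawn here, read from left to right, is a 1,3-dipolar cycloaddition of an azide to an alkene.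

Before any calculation, what might one say from these structures alone? The forecaster reasoned that the azide must bend and the alkene must pyramidalize before bonding sets in. It thought the oxygen on C9 should bring the barrier down compared with a bare alkene. It expected the vinyl group on the azide to help only a little. It also expected the groups on C9 to cost something at the transition state. The forecaster reasoned that two pi bonds become two sigma bonds, and that the step should release energy clearly.

Now we need a convention for the numbers. In what comes next, unless something else is named, barriers are counted from the separated molecules and given in electronic energy, in the gas phase, at ωB97M-V/def2-TZVP//B3LYP-D3(BJ)/def2-SVP. On that footing, the calculation finds a barrier that comes to 25.8 kcal/mol in electronic energy above the separated molecules at ωB97M-V/def2-TZVP//B3LYP-D3(BJ)/def2-SVP in the gas phase. The blind forecast of 18.0 kcal/mol for the barrier in electronic energy above the separated molecules at ωB97M-V/def2-TZVP//B3LYP-D3(BJ)/def2-SVP in the gas phase came out 7.8 kcal/mol too low.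

Your question really starts here, so let us hold the geometries still and change only the method. Keeping the structures of the saddle point and of the minima on both sides as B3LYP-D3(BJ)/def2-SVP gave them, the barrier in electronic energy above the separated molecules in the gas phase is 18.5 kcal/mol at B3LYP-D3(BJ)/def2-SVP, 24.5 kcal/mol at M06-2X/6-311+G(d,p), 22.5 kcal/mol at M06-2X/6-31G(d), 18.9 kcal/mol at PBE0-D3(BJ)/def2-SVP and 25.8 kcal/mol at ωB97M-V/def2-TZVP. Each of these values can also be set against the one from the method that made the geometries. In the first comparison, from B3LYP-D3(BJ)/def2-SVP to M06-2X/6-311+G(d,p)//B3LYP-D3(BJ)/def2-SVP the barrier, counted from the separated molecules, rises by 6.0 kcal/mol; both barriers are in electronic energy in the gas phase. Next, from B3LYP-D3(BJ)/def2-SVP to M06-2X/6-31G(d)//B3LYP-D3(BJ)/def2-SVP the barrier, counted from the separated molecules, rises by 4.0 kcal/mol; both barriers are in electronic energy in the gas phase. Last among the methods, from B3LYP-D3(BJ)/def2-SVP to PBE0-D3(BJ)/def2-SVP//B3LYP-D3(BJ)/def2-SVP the barrier, counted from the separated molecules, moves by 0.4 kcal/mol: the two values count as about the same; both barriers are in electronic energy in the gas phase.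

The medium is the final thing we can change. At B3LYP-D3(BJ)/def2-SVP, in electronic energy, a conductor-like polarizable continuum model of acetonitrile in place of the gas phase moves the barrier, counted from the separated molecules, by 0.4 kcal/mol: the two values count as about the same. Alongside that, at B3LYP-D3(BJ)/def2-SVP, in electronic energy, the SMD (solvation model based on density) continuum model of acetonitrile in place of the gas phase lowers the barrier, counted from the separated molecules, by 1.4 kcal/mol. Turning to the other solvent, at B3LYP-D3(BJ)/def2-SVP, in electronic energy, a conductor-like polarizable continuum model of toluene in place of the gas phase moves the barrier, counted from the separated molecules, by 0.4 kcal/mol: the two values count as about the same. And beside that one, at B3LYP-D3(BJ)/def2-SVP, in electronic energy, the SMD (solvation model based on density) continuum model of toluene in place of the gas phase lowers the barrier, counted from the separated molecules, by 1.4 kcal/mol.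

That leaves the question of where the step leads. The path ends with a -22.8 kcal/mol reaction energy in electronic energy between the minima at the two ends of the path at ωB97M-V/def2-TZVP//B3LYP-D3(BJ)/def2-SVP in the gas phase. A second value is a -18.6 kcal/mol reaction energy in electronic energy between the minima at the two ends of the path at B3LYP-D3(BJ)/def2-SVP in the gas phase. The step also has a -31.3 kcal/mol reaction energy in electronic energy between the separate, relaxed molecules of the two sides at ωB97M-V/def2-TZVP//B3LYP-D3(BJ)/def2-SVP in the gas phase. The blind forecast of -30.0 kcal/mol for the reaction energy in electronic energy between the separate, relaxed molecules of the two sides at ωB97M-V/def2-TZVP//B3LYP-D3(BJ)/def2-SVP in the gas phase came out 1.3 kcal/mol too high, which counts as a hit.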